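`C[C@H:8]1[O:2][C:1](=O)[CH2:5][CH:3]=[C:7]1Cc1ccccc1`

C8 carries a methyl group and the ring oxygen O2, and it is joined to C7, which bears a benzyl group. C7 is double-bonded to C3 in the six-membered ring. O2 is bonded to the carbonyl carbon C1, and the methylene carbon C5 links C1 to C3. The step as drawn is `C[C@H:8]1[O:2][C:1](=O)[CH2:5][CH:3]=[C:7]1Cc1ccccc1>>C/[CH:8]=[C:7](\Cc1ccccc1)[CH:3]=[CH2:5].O=[C:1]=[O:2]`. The step drawn here, read from left to right, is a retro-hetero-Diels-Alder loss of carbon dioxide from a 3,6-dihydro-2-pyranone to a diene.

Which bonds change? As drawn, C5-C1 and C8-O2 break and carbon dioxide leaves. C3-C7 drops to a single bond, while C5-C3, C7-C8 and C1-O2 each rise to a double bond.

What would one expect from these structures? The forecaster reasoned that the step would pass through a single transition state with no intermediate. The forecaster argued that lengthening C8-O2 would build positive character on C8, which the methyl group and the developing allyl system should stabilize. It reasoned that the ester oxygen would tolerate negative character well. Breaking C5-C1 should place carbanion-like character on a methylene, and the forecaster judged that less comfortable. The forecaster concluded that C8-O2 would change before C5-C1. The forecaster reasoned that trading two sigma bonds for two pi bonds would cost energy, and that the ester grouping would be given up too. The forecaster inferred a barrier from that cost. It expected a late transition state, with both bonds stretched and the diene largely formed.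

Now the path itself, from the reactant end. Barriers are counted from the minimum at the reactant end of the path; unless something else is named they are given in electronic energy, in the gas phase, at B3LYP-D3(BJ)/def2-SVP. The charges are IAO charges and the bond orders are of Wiberg's kind, in the IAO basis. The two bonds to watch are C8-O2 and C5-C1: 26% into the stretch of the path in which the bonds change, the electronic energy at B3LYP-D3(BJ)/def2-SVP in the gas phase stands at 26.6 kcal/mol above the minimum at the reactant end of the path; C5-C1 is 1.56 Å long (bond order 0.89), C8-O2 is 1.92 Å long (0.61).

How high is the barrier? The calculation gives a 34.5 kcal/mol barrier in electronic energy above the minimum at the reactant end of the path at B3LYP-D3(BJ)/def2-SVP in the gas phase. Beside it stands a 41.1 kcal/mol barrier in electronic energy above the minimum at the reactant end of the path at ωB97M-V/def2-TZVP//B3LYP-D3(BJ)/def2-SVP in the gas phase. For the height, the blind forecast of 36.0 kcal/mol for the barrier in electronic energy above the minimum at the reactant end of the path at B3LYP-D3(BJ)/def2-SVP in the gas phase was 1.5 kcal/mol too high, which counts as a hit.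

Where does the transition state lie? The transition state comes at 53% of the stretch of the path in which the bonds change. The blind forecast that the transition state would be late does not hold: judged by how far the bond changes have come, the transition state is central.

Do the bonds change together or one after the other? C8-O2 is half changed at 39% of the stretch of the path in which the bonds change, and C5-C1 is half changed at 63% of that stretch. C8-O2 is further along than C5-C1 at the transition state. On the sequence, the blind forecast that C8-O2 would change before C5-C1 along the path holds: along the path C8-O2 changes before C5-C1.

Does the path break into stages? The forecast that the path would run in one stage holds: along the path the bonds change in one stage.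

Then C5-C1 and C8-O2 once more: 99% into the stretch of the path in which the bonds change, the electronic energy at B3LYP-D3(BJ)/def2-SVP in the gas phase stands at 16.7 kcal/mol above the minimum at the reactant end of the path; C5-C1 is 2.40 Å long (bond order 0.08), C8-O2 is 2.51 Å long (0.02). At 99% of that stretch the path is not yet at its end: the energy there lies 17.0 kcal/mol above the minimum at the product end of the path. The step comes out with a -0.3 kcal/mol reaction energy in electronic energy between the minima at the two ends of the path at B3LYP-D3(BJ)/def2-SVP in the gas phase.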